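`c1ccc(O[C@H:9]([CH2:3][CH:6]=[CH2:2])[CH:1]=[CH2:5])cc1>>c1ccc(O/[CH:9]=[CH:1]/[CH2:5][CH2:2][CH:6]=[CH2:3])cc1`

`Fc1c(F)c(F)c([C@@H:9]([CH2:3][CH:6]=[CH2:2])[CH:1]=[CH2:5])c(F)c1F>>Fc1c(F)c(F)c(/[CH:9]=[CH:1]/[CH2:5][CH2:2][CH:6]=[CH2:3])c(F)c1F`

One class holds both reactions shown: taken from left to right as drawn, either one is a Cope rearrangement.

Notes to self: the phenoxy member and the pentafluorophenyl member share one frame of six labelled carbons, and the same bonds change in each. On the left-hand side of either member stands a diene with C9 as its branching point. C9 carries one hydrogen and the group, and it has two carbon arms. One arm is a vinyl unit, with C1 bonded to C9 and a double bond C1-C5. The other is an allyl unit, with C3 bonded to C9, then C6, and a double bond C2-C6.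

On the right-hand side stands an open chain with the atoms in the order C9, C1, C5, C2, C6, C3. The new bond is C2-C5, and it joins the two terminal carbons of the left-hand side. C3-C9 is gone. C9-C1 and C6-C3 rise to double bonds, while C1-C5 and C2-C6 drop to single bonds.

The one changed group is the one on C9. In the phenoxy member, an oxygen links C9 to a benzene ring. In the pentafluorophenyl member, C9 is bonded directly to the one ring carbon that bears no fluorine. C9 is itself an atom whose bonds change, so on both sides the group stands on such an atom. On the left-hand side that atom is the branching carbon, and on the right-hand side it is the doubly bonded carbon at the end of the chain.

In the solvent model no structure is relaxed again: reactants and products stand as optimised in the gas phase; the reaction energies compared are electronic ones, from the single level B3LYP-D3(BJ)/def2-SVP; a difference of 1.0 kcal/mol or less is too close to call; above that, the lower reaction energy is the more negative or less positive one; right-hand side less left-hand side, taken between the reactant and the product, each at its lowest located minimum: that is either member's reaction energy.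

Taken in the gas phase, the reaction energy is -2.4 kcal/mol in the phenoxy member's case and -3.9 kcal/mol in the pentafluorophenyl member's: a difference of 1.5 kcal/mol, and the pentafluorophenyl member lies lower.

The phenoxy member has a reaction energy of -2.2 kcal/mol in a conductor-like polarizable continuum model of toluene, the pentafluorophenyl member one of -3.7 kcal/mol: a difference of 1.5 kcal/mol, and the pentafluorophenyl member lies lower.

The difference, the pentafluorophenyl member's reaction energy less the phenoxy member's, is itself a reaction energy: that of a formal exchange, the pentafluorophenyl member's reaction run forwards and the phenoxy member's run backwards.

Putting the conductor-like model of toluene in place of the gas phase shifts the phenoxy member's reaction energy by +0.2 kcal/mol and the pentafluorophenyl member's by +0.2 kcal/mol: the difference stays at -1.5 kcal/mol, the same to the tenth.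

In this class, where 234 pairs of 188 reactions are counted, the median sizes are 0.1 kcal/mol for the shift of a reaction energy and 0.1 kcal/mol for the change of a difference; in eight pairs out of ten the change stays at 0.4 kcal/mol or less; a lower member is named in the gas phase in 166 pairs; in the conductor-like model of toluene that member stays lower in 162, gives way in none, and the call is too close in 4; this pair was itself counted for the class.

Looking ahead to the next pair of this class, take the difference as it stands in the gas phase and use that value in the conductor-like model of toluene: eight pairs out of ten stay within 0.4 kcal/mol; the lower member stays the lower in 162 of 166 pairs that can be ranked; for a single reaction energy the median shift, 0.1 kcal/mol, is not above the 0.1 kcal/mol by which a difference changes; the 0.4 kcal/mol reflects how the differences scatter, not how accurate the continuum model is.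

The rule holds exactly here: the difference is the same to the tenth at both settings; the ranking is the same both times: the pentafluorophenyl member lies lower in the gas phase and in the conductor-like model of toluene.

How often such an estimate holds was counted on some computed cases of the class; for further cases it may hold less often.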